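`C[C:6](=O)[CH:4](C)/[C:3](C)=[C:2](/C)N`

Let us start with the ring in which the bonds change: at the saddle point the reacting atoms C2, C3, C4 and C6 form a ring of four atoms. We draw the reactant, `C[C:6](=O)[CH:4](C)/[C:3](C)=[C:2](/C)N`, on the left of the board. C6 is the carbonyl carbon of the acetyl group, and it is attached to C4. C4 carries a hydrogen and a methyl group and is joined to C3. C3 has its own methyl group and a double bond to C2. C2 bears a methyl group and the amino group.

On the right we draw the product, `C[C:6](=O)[C:2](C)(N)/[C:3](C)=[CH:4]/C`. Here the acetyl group is attached to C2, next to the amino group. So the acetyl carbon moves from one end of the three-carbon unit to the other: C4-C6 breaks and C6-C2 forms. Within the three-carbon unit, C4-C3 rises to a double bond, and C3-C2 drops to a single bond. The whole step is `C[C:6](=O)[CH:4](C)/[C:3](C)=[C:2](/C)N>>C[C:6](=O)[C:2](C)(N)/[C:3](C)=[CH:4]/C`.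

Before we write any energy, we fix our convention: barriers are counted from the minimum at the reactant end of the path; unless something else is named they are given in electronic energy, in the gas phase, at B3LYP-D3(BJ)/def2-SVP.

How high does the saddle point lie above the reactant minimum, and where does the product minimum end up? For the climb the calculation gives a 58.2 kcal/mol barrier in electronic energy above the minimum at the reactant end of the path at B3LYP-D3(BJ)/def2-SVP in the gas phase. Across the step we have a reaction energy of 5.8 kcal/mol in electronic energy between the minima at the two ends of the path at B3LYP-D3(BJ)/def2-SVP in the gas phase.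

What remains of these two values when the dispersion term is left out? We then find a 59.6 kcal/mol barrier in electronic energy above the minimum at the reactant end of the path at B3LYP/def2-SVP//B3LYP-D3(BJ)/def2-SVP in the gas phase, along with a reaction energy of 6.2 kcal/mol in electronic energy between the minima at the two ends of the path at B3LYP/def2-SVP//B3LYP-D3(BJ)/def2-SVP in the gas phase. As for the term itself, at B3LYP-D3(BJ)/def2-SVP, in electronic energy, the D3(BJ) dispersion term lowers the barrier, counted from the minimum at the reactant end of the path, by 1.5 kcal/mol.

What does the next level on our list say for the same step? It yields a 61.0 kcal/mol barrier in electronic energy above the minimum at the reactant end of the path at M06-2X/def2-TZVP//B3LYP-D3(BJ)/def2-SVP in the gas phase, and a reaction energy of 4.7 kcal/mol in electronic energy between the minima at the two ends of the path at M06-2X/def2-TZVP//B3LYP-D3(BJ)/def2-SVP in the gas phase. Set against B3LYP-D3(BJ)/def2-SVP, M06-2X/def2-TZVP//B3LYP-D3(BJ)/def2-SVP raises the barrier, counted from the minimum at the reactant end of the path, by 2.8 kcal/mol, both in electronic energy in the gas phase.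

One level is left on the board. Its single points come to a 62.8 kcal/mol barrier in electronic energy above the minimum at the reactant end of the path at ωB97M-V/def2-TZVP//B3LYP-D3(BJ)/def2-SVP in the gas phase, with a reaction energy of 4.5 kcal/mol in electronic energy between the minima at the two ends of the path at ωB97M-V/def2-TZVP//B3LYP-D3(BJ)/def2-SVP in the gas phase. Set against B3LYP-D3(BJ)/def2-SVP, ωB97M-V/def2-TZVP//B3LYP-D3(BJ)/def2-SVP raises the barrier, counted from the minimum at the reactant end of the path, by 4.6 kcal/mol, both in electronic energy in the gas phase.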